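Start with what sits on the reacting atoms. Partner A is `[O-:2][N+:5]#[C:7]C(F)(F)F`, which bears O2, N5 and C7, and partner B is `O=C1C=CC(=O)[C:1](F)=[CH:8]1`, which bears C1 and C8. C7 carries the trifluoromethyl group and is drawn triply bonded to N5, which bears the formal positive charge; O2 is the terminal oxygen with the formal negative charge. In partner B the alkene C8-C1 belongs to a six-membered ring with two carbonyl groups. C1 carries the fluorine and C8 only a hydrogen, and each of them has a carbonyl carbon as its ring neighbour.

What has to happen: C7-C8 forms and O2-C1 forms, so a five-membered ring closes onto the six-membered one. C7-N5 drops to a double bond, and C8-C1 drops to a single bond.

Now the guesswork from the structures alone. The forecaster reasoned that the trifluoromethyl group drains the one partner, and it reasoned that the carbonyl groups and the fluorine drain the other. It reasoned that such a pair has no strong orbital match, so the electronic cost was expected to be middling. Tying two free molecules into one should add an entropic cost on top. The forecaster mistakenly thought that the carbon end of the three-atom unit attacks as the nucleophilic one; in a nitrile oxide the nucleophilic end is the oxygen. To the forecaster C8 was the open position, while fluorine on C1 was thought to make the approach of oxygen unattractive. The carbon-carbon contact should therefore be the tighter of the two at the saddle point, and it should also be further on in bond order.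

On to the geometry. The reacting atoms form a ring of five atoms, and the optimised saddle point shows 2.15 Å for C7-C8 and 2.42 Å for O2-C1 at the transition state. For the carbon-carbon distance, the forecast of 2.15 Å for C7-C8 was exactly right, which counts as a hit. The forecast of 2.45 Å for O2-C1 was 0.03 Å too long, which counts as a hit.

How much bonding is there at those distances? A note on definitions: the bond orders are of Wiberg's kind, in the IAO basis and the charges are IAO charges, at B3LYP-D3(BJ)/def2-SVP. The calculation finds C7-C8 with a bond order of 0.31 at the transition state and O2-C1 with a bond order of 0.17. The path has a single stage, and along the path C7-C8 changes before O2-C1. Concerning progress at the saddle point itself, the blind forecast that C7-C8 would be further along than O2-C1 at the transition state has the numbers leaning in its favour: they put C7-C8 ahead, though not by enough on every measure for a firm call.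

How high is the climb? Convention for my later self: energies are given in free energy (harmonic, 1 atm) at ωB97M-V/def2-TZVP//B3LYP-D3(BJ)/def2-SVP in the gas phase, unless something else is named, and a barrier is counted from the separated molecules. The step has a barrier of 25.8 kcal/mol in free energy (harmonic, 1 atm) above the separated molecules at ωB97M-V/def2-TZVP//B3LYP-D3(BJ)/def2-SVP in the gas phase. The end point of the step comes with a reaction energy in free energy (harmonic, 1 atm) between the separate, relaxed molecules of the two sides at ωB97M-V/def2-TZVP//B3LYP-D3(BJ)/def2-SVP in the gas phase that comes to -33.1 kcal/mol. Back to the height of the climb: the blind forecast of 22.0 kcal/mol for the barrier in free energy (harmonic, 1 atm) above the separated molecules at ωB97M-V/def2-TZVP//B3LYP-D3(BJ)/def2-SVP in the gas phase was 3.8 kcal/mol too low.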